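Look at the two ketones as drawn, `O=C(c1ccccn1)C(F)(F)F` and `O=C(C1OCCO1)C(F)(F)F`. Each has a trifluoromethyl group on its carbonyl carbon, and each meets methanol, `CO`. What differs? Only the second group on that carbon: a 2-pyridyl ring in one ketone, a 1,3-dioxolan-2-yl ring in the other.

Here is the reaction of the 2-pyridyl member, with its reacting atoms labelled: `[CH3:3][OH:2].FC(F)(F)[C:8](c1ccccn1)=[O:6]>>[CH2:3]=[O:2].FC(F)(F)[C@H:8](c1ccccn1)[OH:6]`. The 1,3-dioxolan-2-yl member carries the same labels. What has to happen? H3-C8 and H2-O6 form, H3-C3 and O2-H2 break, C3-O2 rises to a double bond, and C8-O6 drops to a single bond. The varied group sits directly on C8, an atom that gains a bond. The 2-pyridyl ring has its nitrogen next to the ring carbon bonded to C8. The 1,3-dioxolan-2-yl ring joins C8 through a carbon that carries both ring oxygens.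

What would you expect from the structures alone? The forecaster reasoned that the 2-pyridyl ring would conjugate with the carbonyl and stabilize the planar ketone. It expected that conjugation to be partly lost when C8 turned tetrahedral, at a cost in energy. The forecaster argued that the 1,3-dioxolan-2-yl group would have no pi system to give up and would make C8 electron-poor through its sigma bonds. It concluded that the 1,3-dioxolan-2-yl member should have the lower barrier, and it guessed the size of the gap as well.

Energies are given in electronic energy at ωB97M-V/def2-TZVP//B3LYP-D3(BJ)/def2-SVP in the gas phase, unless something else is named, and a barrier is counted from the separated molecules. On the direction: the blind forecast that the 1,3-dioxolan-2-yl member would have the lower barrier holds: the barrier in electronic energy above the separated molecules at ωB97M-V/def2-TZVP//B3LYP-D3(BJ)/def2-SVP in the gas phase for the 1,3-dioxolan-2-yl member, 23.6 kcal/mol, is lower than that for the 2-pyridyl member, 28.5 kcal/mol. The blind forecast of 3.0 kcal/mol for the gap by which the 1,3-dioxolan-2-yl member would lie below the other, both barriers taken in electronic energy above the separated molecules at ωB97M-V/def2-TZVP//B3LYP-D3(BJ)/def2-SVP in the gas phase, came out 1.9 kcal/mol too small, which counts as a hit. Stated from one member to the other, the barrier in electronic energy above the separated molecules at ωB97M-V/def2-TZVP//B3LYP-D3(BJ)/def2-SVP in the gas phase of the 2-pyridyl member lies 4.9 kcal/mol above that of the 1,3-dioxolan-2-yl member.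

Now open up each transition state. The bond orders are of Wiberg's kind, in the IAO basis, at B3LYP-D3(BJ)/def2-SVP. The transition state is central in both members.

The group stands on C8, and H3 is the atom arriving there. Where is H3 on its way from C3? At the transition state of the 1,3-dioxolan-2-yl member, H3-C3 and H3-C8 are about equally far along. Turn to the other ketone: H3-C8, H2-O6, H3-C3 and O2-H2 are about equally far along at the transition state of the 2-pyridyl member. Across the pair, the two members are about the same in the mean share of their change in bond order that the four forming and breaking bonds have made, the share of its change in bond order that H3-C8 has made, the share of its change in bond order that H3-C3 has made and the synchronicity, all at the transition state.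

And H2, on its way from O2 to O6? O2-H2 stands at 52% of its change in bond order at the transition state of the 2-pyridyl member, and H2-O6 stands at 52% of its change in bond order. O2-H2 stands at 46% of its change in bond order at the transition state of the 1,3-dioxolan-2-yl member, and H2-O6 stands at 47% of its change in bond order. At the transition state of the 1,3-dioxolan-2-yl member, H2-O6 and O2-H2 are about equally far along. Now set O2-H2 beside itself across the pair: the share of its change in bond order that O2-H2 has made at the transition state of the 1,3-dioxolan-2-yl member, 46%, is smaller than that at the transition state of the 2-pyridyl member, 52%.

Where does each reaction end? The reaction energy in electronic energy between the separate, relaxed molecules of the two sides at ωB97M-V/def2-TZVP//B3LYP-D3(BJ)/def2-SVP in the gas phase for the 1,3-dioxolan-2-yl member, -6.5 kcal/mol, is lower than that for the 2-pyridyl member, -3.5 kcal/mol.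

Finally, go back to the barriers: the barrier in electronic energy above the separated molecules at B3LYP-D3(BJ)/def2-SVP in the gas phase for the 2-pyridyl member, 19.7 kcal/mol, is higher than that for the 1,3-dioxolan-2-yl member, 13.8 kcal/mol.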